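`O=[c:1]1[o:6][n:4][c:7](-[c:2]2cc(F)cc(F)c2)[o:5]1>>O=[C:1]=[O:6].Fc1cc(F)c[c:2]([N:4]=[C:7]=[O:5])c1`

`O=[c:1]1[o:6][n:4][c:7](-[c:2]2ccccn2)[o:5]1>>O=[C:1]=[O:6].c1cc[c:2]([N:4]=[C:7]=[O:5])nc1`

One class holds both reactions shown: taken from left to right as drawn, either one is a loss of carbon dioxide from a dioxazolone to an isocyanate (the Lossen type).

The single change between the two structures is the group on C7: the 3,5-difluorophenyl member carries a 3,5-difluorophenyl ring there, the 2-pyridyl member a 2-pyridyl ring. In each member the left-hand side is one molecule, a five-membered ring running from C1 through O6, N4, C7 and O5 back to C1, with a carbonyl oxygen on C1 and the group bound to C7 through its ring carbon C2. The right-hand side holds two molecules: carbon dioxide, built from C1, O6 and the carbonyl oxygen, and an isocyanate in which C7 stands between N4 and O5 and N4 bears the group through C2. The same bonds change in both members. The C2-N4 bond forms. The C2-C7, N4-O6 and C1-O5 bonds break. C7-O5 rises to a double bond, and O6-C1 rises to a double bond. C2, the point of attachment of the changed group, is itself an atom whose bonds change, bound to C7 on the left-hand side and to N4 on the right-hand side. In the 2-pyridyl member the ring nitrogen is bonded directly to C2, next to that atom. In the 3,5-difluorophenyl member each fluorine stands further off, on a ring carbon separated from C2 by one ring atom.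

The four numbers rest on the structures optimised in the gas phase; two reaction energies within 1.0 kcal/mol of each other are too close to call; otherwise the more negative one is named as the lower; right-hand side less left-hand side, taken between the separate, relaxed molecules of the two sides: that is either member's reaction energy; what is compared throughout is the electronic reaction energy at B3LYP-D3(BJ)/def2-SVP.

The 3,5-difluorophenyl member has a reaction energy of -42.1 kcal/mol in the gas phase, the 2-pyridyl member one of -47.1 kcal/mol; the difference comes to 5.0 kcal/mol, and the lower value belongs to the 2-pyridyl member.

In a conductor-like polarizable continuum model of toluene the reaction energy of the 3,5-difluorophenyl member is -41.6 kcal/mol and that of the 2-pyridyl member -45.9 kcal/mol; the 2-pyridyl member's reaction energy is the lower of the two, by 4.3 kcal/mol.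

The difference, the 2-pyridyl member's reaction energy less the 3,5-difluorophenyl member's, is what a formal exchange would cost or give: the 2-pyridyl member's reaction forwards together with the 3,5-difluorophenyl member's backwards.

As the medium changes, the 3,5-difluorophenyl member's reaction energy shifts by +0.5 kcal/mol, the 2-pyridyl member's by +1.2 kcal/mol; with its sign, the difference is -5.0 kcal/mol before and -4.3 kcal/mol after the change, 0.7 kcal/mol apart.

In this class, where 269 pairs of 190 reactions are counted, the median sizes are 0.6 kcal/mol for the shift of a reaction energy and 0.1 kcal/mol for the change of a difference; in eight pairs out of ten the change stays at 0.3 kcal/mol or less; for the 104 pairs that can be ranked in the gas phase, the ranking in the conductor-like model of toluene is the same in 100, reversed in none and too close to call in 4; that count includes this pair.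

If a further pair from the class is to be judged, carry the difference in the gas phase over unchanged; eight times out of ten the difference in the conductor-like model of toluene lies within 0.3 kcal/mol of that; the ranking is kept in 100 of 104 ranked pairs; for a single reaction energy the median shift is 0.6 kcal/mol, two times the difference's 0.1 kcal/mol or more; whether the continuum model is right in itself, these counts do not say.

Carried over unchanged, this pair's difference would be off by 0.7 kcal/mol, outside the 0.3 kcal/mol allowed; the 2-pyridyl member stays the lower member, in the gas phase and in the conductor-like model of toluene.

How often such an estimate holds was counted on some computed cases of the class; for further cases it may hold less often.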